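`CC(C)/[CH:5]=[S+:6]/[O-:9].O=[N+]([O-])c1ccc([C:7]#[CH:8])cc1>>CC(C)[C@H:5]1[S:6][O:9][CH:8]=[C:7]1c1ccc([N+](=O)[O-])cc1`

`CC(C)/[CH:5]=[S+:6]/[O-:9].CC(C)(C)[C:7]#[CH:8]>>CC(C)[C@H:5]1[S:6][O:9][CH:8]=[C:7]1C(C)(C)C`

Each of the two reactions drawn here, read from left to right, is a 1,3-dipolar cycloaddition of a sulfine (a thiocarbonyl oxide) to an alkyne.

The single change between the two structures is the group on C7 of the alkyne: the 4-nitrophenyl member carries there a benzene ring with a nitro group para to C7, and the tert-butyl member carries a quaternary carbon bearing three methyl groups. Everything else in the drawings is shared. The sulfine has an isopropyl group and one hydrogen on C5, and C5 is double-bonded to S6, which bears a formal positive charge and is joined to O9, which bears a formal negative charge. The alkyne is terminal: C7-C8 is a triple bond, and C8 carries one hydrogen. Two bonds form in each reaction. C5-C7 links the sulfine carbon to the substituted alkyne carbon, and O9-C8 links the sulfine oxygen to the terminal alkyne carbon. C5-S6 drops to a single bond, and C7-C8 is a double bond in the product. The changed group stands directly on a reacting atom: C7 is one end of the new bond C5-C7. Each product is a neutral five-membered ring of C5, S6, O9, C8 and C7, with sulfur and oxygen adjacent. In that ring C5 is a stereocentre holding the isopropyl group, and the varied group stays on C7 of the ring alkene.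

The two barriers have one kind of zero: the separated molecules; which barrier is the lower is said only for gaps over 1.0 kcal/mol; the geometries come from B3LYP-D3(BJ)/def2-SVP for both kinds of energy, the harmonic frequencies from the same level; the level and the medium stay the same throughout: B3LYP-D3(BJ)/def2-SVP, in the gas phase; zero-point-corrected means that the zero-point energy of the harmonic vibrations is added to the electronic energy.

In electronic energy, the 4-nitrophenyl member has a barrier of 7.9 kcal/mol and the tert-butyl member one of 14.9 kcal/mol; the 4-nitrophenyl member's is the lower by 7.0 kcal/mol.

For the 4-nitrophenyl member the barrier in the zero-point-corrected energy is 8.8 kcal/mol, for the tert-butyl member it is 16.1 kcal/mol; the gap is 7.3 kcal/mol, and the lower barrier is the 4-nitrophenyl member's.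

The change from electronic energy to the zero-point-corrected energy moves the 4-nitrophenyl member's barrier by +0.9 kcal/mol and the tert-butyl member's by +1.2 kcal/mol; with its sign, as the tert-butyl member's barrier less the 4-nitrophenyl member's, the gap reads +7.0 kcal/mol and then +7.3 kcal/mol: a move of 0.3 kcal/mol.

Taking the counted pairs of the class together, 562 pairs of 457 reactions, the sizes of the moves have these medians: 1.0 kcal/mol for a barrier, 0.1 kcal/mol for a gap; for eight of ten gaps the move is 0.3 kcal/mol or less; where the gap is called in electronic energy, in 276 pairs, the order holds in the zero-point-corrected energy in 256, turns in none and is too close to call in 20; this pair is among those counted.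

As for a further pair of this class, the gap in the zero-point-corrected energy is usually found within 0.3 kcal/mol of the gap in electronic energy; against a gap's 0.1 kcal/mol, a barrier's own median move is 1.0 kcal/mol: twice as much or more; how true the harmonic treatment is lies outside these numbers.

With 0.3 kcal/mol, the move of this pair's gap lies within the 0.3 kcal/mol that eight of ten keep; the pair's order holds: the 4-nitrophenyl member has the lower barrier in electronic energy and in the zero-point-corrected energy.

How often such an estimate holds was counted on some computed cases of the class; for further cases it may hold less often.

A basis as small as def2-SVP describes oxidised sulfur poorly. Outside that comparison, on the same geometries, the more reliable ωB97M-V/def2-TZVP gives electronic barriers of 20.2 kcal/mol for the 4-nitrophenyl member and 25.9 kcal/mol for the tert-butyl member.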